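First the bond made and the bond broken, in this step: `[Pd+:6](<-[OH:1][B-:5]1(OCCO1)[c:3]1ccc(cc1)F)(<-[P:2](c1c(cccc1)-c1ccccc1)(C(C)(C)C)C(C)(C)C)[c:4]1c(N2N=NC(C2)=O)cccc1>>[Pd:6](<-[OH:1][B:5]1OCCO1)(<-[P:2](C(C)(C)C)(C(C)(C)C)c1ccccc1-c1ccccc1)([c:3]1ccc(cc1)F)[c:4]1c(N2CC(N=N2)=O)cccc1`
Pd6-C3 forms and C3-B5 breaks. The step is the transmetalation of an aryl boronate to palladium. Now the drawing, atom by atom. Pd6 bears a plus charge and B5 a minus charge, with O1 bonded to both. Pd6 carries biphenylyl di-tert-butylphosphine through P2. C4 belongs to an aryl ring with a triazolone ring on the neighbouring ring carbon. At the start C3 is bound to B5 and already reaches the fourth site on Pd6. C3 is the ipso carbon of a para-fluorophenyl ring, and B5 also sits in a ring with its other oxygens. Both geometries and energies come from OrbMol v2, which is a neural network potential.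

The forecaster saw a zwitterion, with cationic palladium holding a tetrahedral borate through O1 and C3 already leaning on Pd6, and reckoned that much of the approach was already paid for. The step looked like a shift of the carbon-boron sigma electrons onto the metal through a compact ring of Pd6, O1, B5 and C3. The ring on boron seemed a good acceptor, ready to let B5 return to trigonal geometry (a mistake, since the ring oxygens aid that return as pi donors, not as acceptors), and the fluoroaryl group still looked nucleophilic, which pointed to a low barrier despite some strain from the tert-butyl groups and the substituted aryl on C4. The phosphine opposite C3 seemed likely to delay full bonding and keep Pd6-C3 long at a saddle point placed early to central. Losing the charge separation and gaining a true metal-aryl bond looked strongly favourable in the gas phase. Against that, the neutral boron ester was only a weak ligand through O1 and both aryl groups ended up crowded together, yet the forecaster still settled on a clearly exothermic step.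

Geometry comes first. At the transition state the four atoms on Pd6 pair off, C3 across from P2 and O1 across from C4. At the saddle point the angle P2-Pd6-C3 is 169°, at the end 173°. At the transition state Pd6-C3 stands at 2.18 Å; it is 2.39 Å at the start and 2.04 Å at the end. The guess for the forming bond at the transition state, 2.22 Å, lay 0.04 Å too long. C3-B5 moves from 1.64 Å at the start to 1.94 Å in the transition structure. The forecast of 1.90 Å for the breaking bond at the saddle point ended up 0.04 Å too short. Boron next. B5-O1 runs from 1.55 Å at the start to 1.46 Å at the saddle point and to 1.38 Å at the end. The sum of the three oxygen-boron-oxygen angles at B5 reads 340° at the transition state, against 325° at the start and 360° at the end. Then the bystanders. Pd6-O1 goes from 2.12 Å at the start to 2.15 Å at the saddle point. Pd6-C4 is 1.99 Å at all three points. The potential approximates ωB97M-V with def2-TZVPD. Now the energies. Energies are gas-phase electronic energy, measured from the first minimum. The step takes a climb of 8.6 kcal/mol to the saddle point. The path was followed from one initial conformer. The guess for the barrier, 10.0 kcal/mol, proved 1.4 kcal/mol too high. The end lies 8.0 kcal/mol below the start. The forecast of -14.0 kcal/mol for end minus start lay 6.0 kcal/mol too low. The profile also holds a return barrier of 16.6 kcal/mol. No further arrangement of the groups round palladium was computed.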